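First look, through the forecaster's eyes: `COC(=O)[C@@]1(CO)C[C@H:3]2[CH:7]=[CH:4][C@@H:5]1[N:2]=[N:8]2>>COC(=O)[C@@]1(CO)C[CH:3]=[CH:7][CH:4]=[CH:5]1.[N:8]#[N:2]`. The step drawn here, read from left to right, is a retro-Diels-Alder loss of dinitrogen from the bicyclic adduct of an azine and an alkene.

I read the drawing. C3 and C5 are the bridgeheads. The nitrogen pair N2 and N8 spans them on one side, and C7 and C4 span them on another. C5 also carries the quaternary carbon with the ester group and the hydroxymethyl group. C3 carries a methylene carbon. Two bonds break: C3-N8 and N2-C5. C3-C7 rises to a double bond. C5-C4 rises to a double bond. C4-C7 drops to a single bond. N2-N8 rises to a triple bond. A six-membered ring with a conjugated diene stays behind, and dinitrogen leaves.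

The forecaster reasoned that the driving force would be large. It reasoned that a very stable small gas molecule should leave and that a conjugated ring should form. The forecaster judged that the extrusion should need only mild warming. It expected the step to gain further help from forming two fragments. The forecaster guessed a barrier on those grounds alone. It reasoned that so exergonic a step should have an early transition state. The forecaster expected both carbon-nitrogen bonds to be stretched only moderately. It thought the quaternary neighbour of C5 might stretch N2-C5 slightly further than C3-N8. The forecaster guessed one length for each bond on that reasoning.

Now the calculation. I want the saddle point itself. The optimised structure has a single imaginary frequency of 510i cm-1. The path has a single stage. Of the stretching of the two breaking bonds in the imaginary mode, C3-N8 makes up 52%.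

I take the bonds one at a time. I begin with C3-N8 at 1.51 Å at the reactant end of the path. Next comes C3-N8 at 1.82 Å at the transition state, and the forecast of 2.08 Å for C3-N8 was 0.26 Å too long. The second bond begins as N2-C5 at 1.51 Å at the reactant end of the path. Then comes N2-C5 at 1.86 Å at the transition state, and the forecast of 2.14 Å for N2-C5 was 0.28 Å too long. C3-N8 at the transition state, 1.82 Å, is shorter than N2-C5, 1.86 Å.

Lengths are done, so I turn to electrons. The bond orders are of Wiberg's kind, in the IAO basis and the charges are IAO charges, at B3LYP-D3(BJ)/def2-SVP. The breaking pair shows a bond order of 0.59 for C3-N8 at the transition state and a bond order of 0.57 for N2-C5. C3-N8 has covered 37% of the way to its product bond order. N2-C5 has covered 39% of the way to its product bond order. On average the two breaking bonds stand at 38% of their change in bond order. The blind forecast that the transition state would be early holds: the saddle point is early.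

Do the two bonds keep pace? The structure has a synchronicity of 0.97 at the transition state, and at the transition state, N2-C5 and C3-N8 are about equally far along. Along the path N2-C5 and C3-N8 change together.

The rest of the frame comes next. The new diene shows a bond order of 1.24 for C3-C7 at the transition state and a bond order of 1.26 for C5-C4. Its centre shows a bond order of 1.59 for C4-C7. The departing nitrogen pair shows a bond order of 2.31 for N8-N2.

I check the charges at one bridgehead. The numbers run from C3 with a charge of -0.05 e at the reactant end of the path to C3 with a charge of -0.06 e at the transition state. At the other bridgehead they run from C5 with a charge of -0.06 e at the reactant end of the path to C5 with a charge of -0.08 e at the transition state.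

Energies remain. What follows is free energy (harmonic, 1 atm) at M06-2X/def2-TZVP on geometries from B3LYP-D3(BJ)/def2-SVP in the gas phase, with each barrier counted from the minimum at the reactant end of the path, wherever nothing else is named. The whole step comes to a -48.7 kcal/mol reaction energy at M06-2X/def2-TZVP//B3LYP-D3(BJ)/def2-SVP in the gas phase, in free energy (harmonic, 1 atm), between the minima at the two ends of the path.

How high is the climb? The calculation gives a barrier of 8.2 kcal/mol at M06-2X/def2-TZVP//B3LYP-D3(BJ)/def2-SVP in the gas phase, in free energy (harmonic, 1 atm), above the minimum at the reactant end of the path. The blind forecast of 21.0 kcal/mol for the barrier in free energy (harmonic, 1 atm) above the minimum at the reactant end of the path at M06-2X/def2-TZVP//B3LYP-D3(BJ)/def2-SVP in the gas phase was 12.8 kcal/mol too high.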